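`[O-][n+]1onc2cc(/C=C/c3cc[c:2]([Br:3])cc3)ccc21.[Cu:6]<-1([N:1]2C(CCC2)=[O:4])<-[NH:5](CC[NH]1C)C`

A: The organic partner is an aryl bromide: Br3 sits on C2 of a benzene ring, and a vinyl bridge joins that ring to a benzofuroxan, whose five-membered ring is fused to a second benzene ring. Here is the step: `[O-][n+]1onc2cc(/C=C/c3cc[c:2]([Br:3])cc3)ccc21.[Cu:6]<-1([N:1]2C(CCC2)=[O:4])<-[NH:5](CC[NH]1C)C>>[Cu:6]<-1([Br:3])([c:2]2ccc(cc2)/C=C/c2ccc3[n+]([O-])onc3c2)(<-[NH](CC[NH:5]1C)C)[N:1]1C(CCC1)=[O:4]`.

B: At the start the aryl halide lies beside the complex and is not bound to Cu6, so the barrier holds its whole approach. At the start the two drawn molecules lie together as a single complex.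

A: What sits on the metal?

B: In the starting complex Cu6 carries dimethylethylenediamine and a deprotonated pyrrolidinone. N1 lies in a five-membered ring and is bonded to the carbon that carries O4, while H5 sits on a nitrogen of the diamine.

A: What happens at the metal?

B: In the drawing Cu6-C2 and Cu6-Br3 form while C2-Br3 breaks. The step is the cleavage of an aryl-halogen bond at a neutral copper complex, an oxidative addition.

A: Where do the results come from?

B: The neural network potential OrbMol v2 gave both energies and geometries. The complex was taken as a singlet throughout. The other steps of the cycle were left out.

A: Take me through the forecast first.

B: The forecaster had the structures, the type of step, the method and a remark on the start, but no number. The forecaster saw an electron-rich copper centre, pushed by the amidate and the chelating diamine toward the incoming arene, yet reluctant to reach the trivalent state, and judged the step clearly uphill with a substantial barrier. The styryl link to the accepting fused ring seemed to help the C2-Br3 bond a little, though over too long a path to bring much relief. The forecaster counted bromide as a poorer leaving partner than iodide and judged the start a stabilised encounter complex, perhaps held by dispersion contact and by H5 reaching toward O4, and it reasoned that both points added to the barrier counted from that minimum. The product was pictured as a crowded trivalent copper species, its new bonds to C2 and Br3 only partly repaying the lost C2-Br3 bond, with no help from the gas phase for charge separation. A small way back followed from that, and the forecaster took the saddle point as fairly late. The forecaster therefore pictured the bond from Cu6 to C2 as almost formed and C2-Br3 as clearly stretched.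

A: And the calculation?

B: OrbMol v2 was fitted to ωB97M-V/def2-TZVPD; a small network taught at this level on like steps corrected its electronic energies. The electronic energies hold no zero-point energy. Numbers mean gas-phase electronic energy, counted from the starting minimum. It gives a climb of 20.6 kcal/mol to the saddle point. The barrier starts from one conformer and arrangement of the partners, and a lower one is not ruled out. The guess of 27.0 kcal/mol for the barrier turned out 6.4 kcal/mol too high. The second minimum sits 10.3 kcal/mol above the first. That leaves a barrier that comes to 10.3 kcal/mol for the way back. The guess for the end minus the start, 9.0 kcal/mol, came out 1.3 kcal/mol too low.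

A: What do the bonds to copper do?

B: At the transition state Cu6-C2 is 2.00 Å, in the second minimum 1.90 Å. For Cu6-C2 in the transition structure the guess, 2.00 Å, equals what was computed. Cu6-Br3 runs from 2.35 Å at the saddle point to 2.36 Å in the second minimum. Cu6-N1 is 1.98 Å in the transition state and 1.89 Å in the second minimum.

A: And the bond that breaks?

B: C2-Br3 measures 2.28 Å in the transition state, against 1.90 Å in the first minimum and 3.09 Å in the second minimum. The guess for C2-Br3 in the transition state, 2.22 Å, ended up 0.06 Å too short.

A: The angles at the metal?

B: The angle C2-Cu6-Br3 is 62° at the saddle and 92° in the second minimum. The angle N1-Cu6-C2 moves from 92° at the transition state to 80° in the second minimum.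

A: And H5 with O4?

B: H5···O4 runs from 3.5 Å through 1.8 Å in the transition structure to 2.0 Å. One nitrogen of the chelating ligand is held only loosely by copper once this step has ended.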